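The forecaster pictured a long chain on seeing the two structures, and it reasoned that the atoms along that chain should be counted end to end before anything else.

The step as drawn runs `CO/[C:6](=[CH:1]/[CH:9]=[CH:2]\[CH:7]=[CH2:5])[CH2:11]C>>CO[C:6](/[CH:1]=[CH:9]\[CH:2]=[CH:7]/[CH3:5])=[CH:11]/C`. As drawn, from left to right, this step is a [1,7]-sigmatropic hydrogen shift.

On the left, H11 sits on C11, a carbon that also carries a methyl group and is joined to C6. C6 bears the methoxy group and is drawn double to C1. From there the chain runs through C9, C2 and C7 to the methylene end at C5, with C9-C2 and C7-C5 drawn double. On the right, the former H11 sits on C5, which has become a methyl group on C7. C11 keeps its own methyl group and stands double to C6, which still bears the methoxy group. Seven carbons lie along the route of the hydrogen: C11, C6, C1, C9, C2, C7 and C5. H11-C11 breaks and H11-C5 forms. C11-C6, C1-C9 and C2-C7 each rise to a double bond, while C6-C1, C9-C2 and C7-C5 each drop to a single bond. Three double bonds stand on each side of the arrow, and each has shifted by one position along the chain. A synthetic chemist can read all of that straight off the page.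

The forecaster assumed that the two cis double bonds inside the chain should curl it into a helix and bring C11 close to C5. It reasoned that the hydrogen could then pass from one face of the chain to the opposite face at the far end. The forecaster argued that the methoxy group on C6 should donate electrons and steady the transition state. It judged that the barrier should come out lower than for a bare hydrocarbon triene. The methyl group on C11 was thought to ease the loosening of H11-C11 further. The forecaster reasoned that two carbons of similar character should share the hydrogen almost evenly. It expected a central transition state, with H11-C11 a touch shorter than H11-C5 and both stretched past a normal carbon-hydrogen bond.

Turn now to the calculation. It locates a transition state with a single imaginary frequency of 1428i cm-1, and the path runs in one stage.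

How far has the hydrogen moved away from C11? It starts out with H11-C11 measuring 1.10 Å at the reactant end of the path. The computed structure then has H11-C11 measuring 1.39 Å at the transition state. The forecast of 1.40 Å for H11-C11 was 0.01 Å too long, which counts as a hit.

And how close has it come to C5? The hydrogen ends up with H11-C5 measuring 1.11 Å at the product end of the path. On the way there the optimised structure has H11-C5 measuring 1.36 Å at the transition state. The forecast of 1.43 Å for H11-C5 was 0.07 Å too long, which counts as a hit.

Lengths are one measure of the bonding, and bond orders are another. Here the bond orders are of Wiberg's kind, in the IAO basis and the charges are IAO charges. Around the hydrogen the calculation shows a bond order of 0.47 for H11-C5 at the transition state and a bond order of 0.44 for H11-C11. Along the chain stand a bond order of 1.26 for C11-C6, a bond order of 1.39 for C1-C9 and a bond order of 1.42 for C2-C7. Beside them come a bond order of 1.40 for C6-C1, a bond order of 1.44 for C9-C2 and a bond order of 1.37 for C7-C5.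

How far along is the hydrogen transfer? H11-C5 stands at 49% of its change in bond order, and H11-C11 stands at 52% of its change in bond order. On average the two forming and breaking bonds stand at 51% of their change in bond order. The motion at the top of the pass tells its own part: H11-C5 makes up 49% of the stretching of the two forming and breaking bonds in the imaginary mode, and H11-C11 makes up 51% of the stretching of the two forming and breaking bonds in the imaginary mode. The pair of bonds gives a synchronicity of 0.97 at the transition state. The blind forecast that the transition state would be central holds: the saddle point is central. At the transition state, H11-C11 and H11-C5 are about equally far along.

What about the charges on the three atoms that matter most to the transfer? The hydrogen carries 0.14 e on H11 at the reactant end of the path, beside 0.16 e on H11 at the transition state. C11 has -0.25 e on C11 at the reactant end of the path, beside -0.21 e on C11 at the transition state. C5 has -0.29 e on C5 at the reactant end of the path, beside -0.35 e on C5 at the transition state.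

How high is the climb? Barriers are counted from the reactant at its lowest located minimum; unless something else is named they are given in electronic energy, in the gas phase, at B3LYP-D3(BJ)/def2-SVP. For the step as a whole there is a reaction energy in electronic energy between the separate, relaxed molecules of the two sides at B3LYP-D3(BJ)/def2-SVP in the gas phase that comes to 2.8 kcal/mol. Now the surroundings: going from the gas phase to a conductor-like polarizable continuum model of toluene at B3LYP-D3(BJ)/def2-SVP, in electronic energy, moves the barrier, counted from the reactant at its lowest located minimum, by 0.6 kcal/mol, which counts as about the same. Likewise, going from the gas phase to the SMD (solvation model based on density) continuum model of toluene at B3LYP-D3(BJ)/def2-SVP, in electronic energy, moves the barrier, counted from the reactant at its lowest located minimum, by 0.5 kcal/mol, which counts as about the same.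

One other method gives a 29.7 kcal/mol barrier in electronic energy above the reactant at its lowest located minimum at B3LYP/6-31G(d)//B3LYP-D3(BJ)/def2-SVP in the gas phase. A second gives a 22.9 kcal/mol barrier in electronic energy above the reactant at its lowest located minimum at PBE0-D3(BJ)/def2-SVP//B3LYP-D3(BJ)/def2-SVP in the gas phase. A third gives a 26.5 kcal/mol barrier in electronic energy above the reactant at its lowest located minimum at ωB97X-D/def2-SVP//B3LYP-D3(BJ)/def2-SVP in the gas phase. The method behind the structures themselves gives a 24.8 kcal/mol barrier in electronic energy above the reactant at its lowest located minimum at B3LYP-D3(BJ)/def2-SVP in the gas phase. The blind forecast of 23.0 kcal/mol for the barrier in electronic energy above the reactant at its lowest located minimum at B3LYP-D3(BJ)/def2-SVP in the gas phase was 1.8 kcal/mol too low, which counts as a hit.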